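The groups at the reacting atoms can be read off the reaction as drawn: `CC(=O)N(C)[C:6](/[CH:7]=[CH:9]\[CH:5]=[CH2:2])=[C:3]=O>>CC(=O)N(C)[C:6]1=[CH:7][CH:9]=[CH:5][CH2:2][C:3]1=O`. As drawn, from left to right, this step is a six-electron ring closure of a dienylketene to a cyclohexa-2,4-dienone.

In the open-chain reactant, C6 is the substituted carbon of the ketene unit. It bears a nitrogen atom, and that nitrogen carries a methyl group and an acetyl group. C6 is doubly bonded to C3, and C3 is doubly bonded to the ketene oxygen and bears no other substituent. C6 is also bonded to C7, the start of a chain of four carbon atoms: C7, C9, C5 and C2. C7 and C9 each bear one hydrogen and share a double bond, drawn with C6 and C5 on the same side of it. C9 is singly bonded to C5. C5 bears one hydrogen and shares a double bond with C2, the methylene end of the chain.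

The atoms that meet are C3 and C2. One bond forms in the step: C3-C2 is the new bond, and it closes the ring. No bond breaks. The other five bonds change order. C3-C6, C7-C9 and C5-C2 each drop to a single bond. C6-C7 and C9-C5 each rise to a double bond.

New in the product `CC(=O)N(C)[C:6]1=[CH:7][CH:9]=[CH:5][CH2:2][C:3]1=O` is a six-membered carbon ring. It holds a ketone at C3, a ring methylene at C2 between C3 and C5, and the nitrogen substituent on C6, now a ring alkene carbon.

B3LYP-D3(BJ)/def2-SVP for energies, geometries and harmonic frequencies alike, an ideal gas at 298.15 K and 1 atm; in this class one molecule passes through the saddle point, and barriers count from the reactant at its lowest located minimum. Added here are the changes in zero-point energy and thermal enthalpy and the entropy term, which is minus the temperature times the change in entropy. A correction of +0.6 kcal/mol leads from 8.2 kcal/mol in electronic energy to 8.8 kcal/mol in free energy. By itself the entropy term is +1.8 kcal/mol: on one molecule's way to the saddle point, translation and nearly all rotation stay as they were. 66 reactions counted for the class: a median correction of +1.3 kcal/mol, four in five between +0.7 kcal/mol and +2.1 kcal/mol; here it lies under that range. Among these reactions a correction of +1.3 kcal/mol brought the electronic barrier to the one in free energy, within a margin of 0.8 kcal/mol, in at least four cases in five. 8.2 kcal/mol plus 1.3 kcal/mol makes 9.5 kcal/mol; computed: 8.8 kcal/mol; the gap, 0.7 kcal/mol, lies inside the margin; the margin is the longer of that range's two sides from the median, so a reaction beyond the end nearer the median can still lie inside it.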